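Let us put the same two starting structures on the board for both paths: `[CH2:2]=[S+:8][O-:4]` and `C[C:7]#[C:9]c1ccc([N+](=O)[O-])cc1`. One partner brings a chain of three atoms, C2, S8 and O4, with a formal positive charge on S8 and a formal negative charge on O4. The other brings a triple bond between C7 and C9, with a methyl group on C7 and the nitrophenyl group on C9.

Two bonds form on each path, and what differs is which end of the chain meets which end of the triple bond. On path 1, C2 bonds to C7 and O4 bonds to C9: `[CH2:2]=[S+:8][O-:4].C[C:7]#[C:9]c1ccc([N+](=O)[O-])cc1>>C[C:7]1=[C:9](c2ccc([N+](=O)[O-])cc2)[O:4][S:8][CH2:2]1`. On path 2, C2 bonds to C9 and O4 bonds to C7: `[CH2:2]=[S+:8][O-:4].C[C:7]#[C:9]c1ccc([N+](=O)[O-])cc1>>C[C:7]1=[C:9](c2ccc([N+](=O)[O-])cc2)[CH2:2][S:8][O:4]1`. Each drawn product is a five-membered ring holding C2, S8, O4, C7 and C9. In both rings C2-S8 drops to a single bond, and a double bond joins C7 and C9. The rings differ in where the two substituted carbons sit: path 1 gives `C[C:7]1=[C:9](c2ccc([N+](=O)[O-])cc2)[O:4][S:8][CH2:2]1`, with the nitrophenyl carbon on O4, and path 2 gives `C[C:7]1=[C:9](c2ccc([N+](=O)[O-])cc2)[CH2:2][S:8][O:4]1`, with the methyl carbon on O4.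

So we have three questions for the board. How high is each barrier? Which of the two new bonds has come further on each path? And what charge do the reacting atoms carry at each transition state?

We begin with the heights, and we fix our convention: energies are given in electronic energy at ωB97M-V/def2-TZVP//B3LYP-D3(BJ)/def2-SVP in the gas phase, unless something else is named, and a barrier is counted from the separated molecules. Setting the two paths side by side, the barrier in electronic energy above the separated molecules at ωB97M-V/def2-TZVP//B3LYP-D3(BJ)/def2-SVP in the gas phase on path 2, 22.3 kcal/mol, and that on path 1, 23.2 kcal/mol, are about the same. As a single gap, the barrier in electronic energy above the separated molecules at ωB97M-V/def2-TZVP//B3LYP-D3(BJ)/def2-SVP in the gas phase of path 1 and that of path 2 lie 0.9 kcal/mol apart, which counts as about the same. For the verdict on the two barriers, path 2 and path 1 lie too close to name a winner.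

Now we look inside the transition states, where the reacting atoms form a ring of five atoms on each path. We add one more convention: bond orders are Wiberg bond orders in the IAO basis and charges are IAO charges, at B3LYP-D3(BJ)/def2-SVP. The transition state is early in both paths. The two paths are about the same in the mean share of their change in bond order that the two forming bonds have made and the charge on C2, all at the transition state.

What differs, then? We begin with the pair of new bonds on path 1, C2-C7 and O4-C9. Here at the transition state of path 1, C2-C7 is further along than O4-C9. On path 2 the pair is C2-C9 and O4-C7, and at the transition state of path 2, C2-C9 and O4-C7 are about equally far along. Putting one figure on each path, the synchronicity at the transition state of path 1, 0.54, is smaller than that at the transition state of path 2, 0.95.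

Next we turn to the charges, beginning with the oxygen end of the chain. The charge on O4 at the transition state of path 2, -0.69 e, is more positive than that at the transition state of path 1, -0.73 e. On path 1 the two carbons of the triple bond carry -0.03 e on C7 at the transition state of path 1 and 0.00 e on C9. On path 2 they carry -0.10 e on C9 at the transition state of path 2 and 0.08 e on C7.

What about the two rings at the end of the paths? The reaction energy in electronic energy between the separate, relaxed molecules of the two sides at ωB97M-V/def2-TZVP//B3LYP-D3(BJ)/def2-SVP in the gas phase on path 2, -51.3 kcal/mol, is lower than that on path 1, -49.0 kcal/mol. We close the board with one other pair of barriers: the barrier in electronic energy above the separated molecules at B3LYP-D3(BJ)/def2-SVP in the gas phase on path 2, 12.5 kcal/mol, and that on path 1, 12.0 kcal/mol, are about the same.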